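Look at the groups on the two neighbouring carbons of the side chain in this reaction: `N#Cc1cccc([C@@H:2]([F:9])[CH2:5][SiH3:8])c1>>N#Cc1cccc([CH:2]=[CH2:5])c1.[F:9][SiH3:8]`. The step drawn here, read from left to right, is a four-centre beta-elimination of a 2-substituted ethylsilane. What do you see on the left? You see one molecule, a benzene ring with a cyano group and, meta to it, a two-carbon chain. The carbon of that chain bound to the ring, C2, carries F9 and one hydrogen, and as drawn it is a stereocentre. Its neighbour C5 is a methylene carbon bearing the silyl group, whose silicon, Si8, has three hydrogens. And on the right? Now you have two molecules. One is a benzonitrile with a vinyl group on the ring; the other is fluorosilane, with Si8 bound to F9 and to three hydrogens. Which bond is new? Si8-F9 forms, as F9 passes from C2 to Si8. Which bonds are gone? Si8-C5 breaks, and C2-F9 breaks. And what lies between the two chain carbons? C5-C2 rises to a double bond. In the vinyl group, C2 has the ring and one hydrogen, and C5 is a terminal methylene carbon with two hydrogens.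

Electronic energies in the gas phase are used throughout; each reaction energy is taken between the separate, relaxed molecules of the two sides; the two levels differ in how the energy is computed, not in the structures: the geometries are those of B3LYP-D3(BJ)/def2-SVP. The reaction energy of this step is -15.4 kcal/mol at B3LYP/def2-SVP, -9.6 kcal/mol at B3LYP-D3(BJ)/def2-SVP; that is a shift of +5.8 kcal/mol. For this class (158 counted steps), the shift has its median at +5.8 kcal/mol; +4.3 kcal/mol to +7.7 kcal/mol holds eight of ten; among those counted, this step lies inside that span. For a further step in this class, the estimate of the reaction energy at B3LYP-D3(BJ)/def2-SVP is the value at B3LYP/def2-SVP plus 5.8 kcal/mol, give or take 1.9 kcal/mol (how far that span reaches from its median); the margin tells how well the one level can stand in for the other in this class, not how accurate either is. On this step -15.4 kcal/mol plus 5.8 kcal/mol gives -9.6 kcal/mol, which is the value computed at B3LYP-D3(BJ)/def2-SVP to the tenth.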